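We begin with the ring of atoms in which the bonds change, and for that we need the step on the board: `C1CC12[CH:5]=[CH:9][CH:7]=[CH:1]2.C/[N:4]=[CH:2]/C1CC1>>C[N:4]1[C@H:1]2C3(CC3)[C@H:5]([CH:9]=[CH:7]2)[C@H:2]1C1CC1`. At the saddle point the reacting atoms C5, C9, C7, C1, N4 and C2 form a ring of six atoms, and the calculation has this transition state as exo. The step drawn here, read from left to right, is a hetero-Diels-Alder reaction of a diene with a heterodienophile.

Let us read the two partners. The five-membered ring of the diene `[CH:9]1=[CH:5]C2([CH:1]=[CH:7]1)CC2` holds the double bonds C5-C9 and C7-C1, and the carbon between C5 and C1 is shared with a three-membered ring. In `C/[N:4]=[CH:2]/C1CC1` we have the double bond C2-N4; N4 carries a methyl group and C2 carries a cyclopropyl group. Two new bonds close the product `C[N:4]1[C@H:2](C2CC2)[C@H:5]2[CH:9]=[CH:7][C@@H:1]1C21CC1`: C5-C2 forms and C1-N4 forms. C9-C7 rises to a double bond, and C5-C9, C7-C1 and C2-N4 each drop to a single bond. Both three-membered rings are drawn unchanged on the two sides.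

The saddle point and the minima on both sides were optimised at B3LYP-D3(BJ)/def2-SVP, in the gas phase. Every other level on our board is a single point on those structures. Three questions stand open. How high is the barrier at the level of the geometry? What does the reaction energy come to there? How far do the two numbers differ at each of the other levels?

Unless something else is named, an energy here is an electronic energy at B3LYP-D3(BJ)/def2-SVP in the gas phase and a barrier is counted from the separated molecules. For the step on the board the calculation gives a barrier that comes to 23.9 kcal/mol in electronic energy above the separated molecules at B3LYP-D3(BJ)/def2-SVP in the gas phase. Between the two sides lies a reaction energy that comes to -10.7 kcal/mol in electronic energy between the separate, relaxed molecules of the two sides at B3LYP-D3(BJ)/def2-SVP in the gas phase.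

Now we keep the functional and change the basis set. The same saddle point carries a barrier that comes to 24.2 kcal/mol in electronic energy above the separated molecules at B3LYP-D3(BJ)/6-31G(d)//B3LYP-D3(BJ)/def2-SVP in the gas phase. On the reaction side stands a reaction energy that comes to -8.9 kcal/mol in electronic energy between the separate, relaxed molecules of the two sides at B3LYP-D3(BJ)/6-31G(d)//B3LYP-D3(BJ)/def2-SVP in the gas phase. With B3LYP-D3(BJ)/def2-SVP as the reference, B3LYP-D3(BJ)/6-31G(d)//B3LYP-D3(BJ)/def2-SVP moves the barrier, counted from the separated molecules, by no more than 0.3 kcal/mol, in electronic energy in the gas phase: the two values count as about the same.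

Next we change the functional and the basis set alike, and we do so twice. The saddle point now has a barrier that comes to 28.2 kcal/mol in electronic energy above the separated molecules at ωB97M-V/def2-TZVP//B3LYP-D3(BJ)/def2-SVP in the gas phase. On the reaction side we write a reaction energy that comes to -12.5 kcal/mol in electronic energy between the separate, relaxed molecules of the two sides at ωB97M-V/def2-TZVP//B3LYP-D3(BJ)/def2-SVP in the gas phase. With B3LYP-D3(BJ)/def2-SVP as the reference, ωB97M-V/def2-TZVP//B3LYP-D3(BJ)/def2-SVP gives a barrier, counted from the separated molecules, that is 4.3 kcal/mol higher, in electronic energy in the gas phase.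

The remaining level gives the saddle point a barrier that comes to 28.7 kcal/mol in electronic energy above the separated molecules at ωB97X-D/6-311+G(d,p)//B3LYP-D3(BJ)/def2-SVP in the gas phase. For the reaction side we write a reaction energy that comes to -12.7 kcal/mol in electronic energy between the separate, relaxed molecules of the two sides at ωB97X-D/6-311+G(d,p)//B3LYP-D3(BJ)/def2-SVP in the gas phase. With B3LYP-D3(BJ)/def2-SVP as the reference, ωB97X-D/6-311+G(d,p)//B3LYP-D3(BJ)/def2-SVP gives a barrier, counted from the separated molecules, that is 4.8 kcal/mol higher, in electronic energy in the gas phase.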